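Student: Can you walk me along the path of `FC(F)(F)[C:9]#[N+:4][O-:2].c1coc([C:5]2=[CH:3]CCC2)n1>>FC(F)(F)[C:9]1=[N:4][O:2][C@H:3]2CCC[C@@:5]12c1ncco1`?

Tutor: Gladly. Let us begin with the bonds. Two bonds have to be made, C9-C5 and O2-C3, and the drawing shows none that has to be broken outright. Now read the partners. In `FC(F)(F)[C:9]#[N+:4][O-:2]` a trifluoromethyl group stands on C9, C9 is triply bonded to N4, and N4 is bonded to O2; N4 carries the formal positive charge and O2 the formal negative one. In `c1coc([C:5]2=[CH:3]CCC2)n1` the double bond is C5-C3, in a carbocycle of five atoms. C3 carries one hydrogen, and C5 bears the oxazole ring, attached through the carbon that stands between its oxygen and its nitrogen.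

As drawn, from left to right, this step is a 1,3-dipolar cycloaddition of a nitrile oxide to an alkene.

C5-C3 drops to a single bond in `FC(F)(F)[C:9]1=[N:4][O:2][C@H:3]2CCC[C@@:5]12c1ncco1`, and C9-N4 is drawn there as a double bond. The new ring runs through C9, N4, O2, C3 and C5, five atoms, and it shares C5-C3 with the carbocycle. C5 now has four carbon neighbours, one of them the oxazole ring, and C3 keeps its hydrogen.

With the structures read, we can set out along the path. What follows is electronic energy at B3LYP-D3(BJ)/def2-SVP in the gas phase, with each barrier counted from the complex of the two partners, wherever nothing else is named. The charges are IAO charges and the bond orders are of Wiberg's kind, in the IAO basis. The path has a single stage.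

Take the atoms of the two new bonds, C9 with C5 and O2 with C3. At 24% of the stretch of the path in which the bonds change, the electronic energy at B3LYP-D3(BJ)/def2-SVP in the gas phase is 13.9 kcal/mol above the complex of the two partners, with C9-C5 at 2.33 Å (bond order 0.20), O2-C3 at 2.37 Å (0.17).

How high is the barrier? The saddle point shows a barrier of 14.2 kcal/mol in electronic energy above the complex of the two partners at B3LYP-D3(BJ)/def2-SVP in the gas phase. Right beside it stands a barrier of 16.7 kcal/mol in electronic energy above the complex of the two partners at ωB97M-V/def2-TZVP//B3LYP-D3(BJ)/def2-SVP in the gas phase.

Where on the path does the transition state lie? The transition state comes at 30% of the stretch of the path in which the bonds change.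

How far have the bond changes come there? Judged by how far the bond changes have come at the transition state, 26% on average (under 40% early, over 60% late), the transition state is early; the per cent of the stretch says where it lies on the way, which is another measure.

Turn again to C9-C5 and O2-C3. At 50% of the stretch of the path in which the bonds change, the electronic energy at B3LYP-D3(BJ)/def2-SVP in the gas phase is 9.7 kcal/mol above the complex of the two partners, with C9-C5 at 2.05 Å (bond order 0.52), O2-C3 at 2.13 Å (0.43).

The path goes on beyond the point at 50% of that stretch: the energy there is still 49.6 kcal/mol above the minimum at the product end of the path.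

The step has a reaction energy of -39.9 kcal/mol in electronic energy between the minima at the two ends of the path at B3LYP-D3(BJ)/def2-SVP in the gas phase. This step's reaction energy is better taken from ωB97M-V/def2-TZVP, which on the same geometries gives -50.1 kcal/mol.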